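`C[C:9](C)(/[CH:6]=[CH:2]/c1ccc([N+](=O)[O-])cc1)[S:5][C:3]#[N:1]`

A: The reacting atoms form a ring of six: N1, C3, S5, C9, C6 and C2. The reaction as drawn is `C[C:9](C)(/[CH:6]=[CH:2]/c1ccc([N+](=O)[O-])cc1)[S:5][C:3]#[N:1]>>C[C:9](C)=[CH:6][C@H:2](c1ccc([N+](=O)[O-])cc1)[N:1]=[C:3]=[S:5]`.

B: Walk round that ring for me. What links those atoms on the left-hand side?

A: S5 sits on C9, and C9 carries two methyl groups besides C6. C6 is double-bonded to C2, and C2 bears the nitrophenyl ring. S5 is also bonded to C3, which is triple-bonded to N1.

B: And on the right-hand side?

A: N1 sits on C2, C3 stands between N1 and S5 with a double bond to each, and C9 is double-bonded to C6. C2 is a stereocentre, with hydrogen, the nitrophenyl ring, N1 and C6 around it. As drawn, from left to right, this step is a [3,3]-sigmatropic rearrangement of an allylic cyanate or thiocyanate to an isocyanate or isothiocyanate.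

B: Which bonds does the drawing make and break?

A: N1-C2 forms and S5-C9 breaks. C3-S5 rises to a double bond, C9-C6 rises to a double bond, and C6-C2 drops to a single bond. N1-C3 is drawn triple on the left and double on the right.

B: Good. Give me the conventions for the numbers.

A: The level is B3LYP-D3(BJ)/def2-SVP in the gas phase, the energies are given in electronic energy and a barrier is counted from the minimum at the reactant end of the path, unless something else is named. Bond orders are Wiberg bond orders in the IAO basis.

B: Where do N1-C2 and S5-C9 stand at the start of the stretch in which they change?

A: 1% into the stretch of the path in which the bonds change, the electronic energy at B3LYP-D3(BJ)/def2-SVP in the gas phase stands at 4.0 kcal/mol above the minimum at the reactant end of the path; N1-C2 is 2.88 Å long (bond order 0.01), S5-C9 is 2.03 Å long (0.77).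

B: Do those two bonds change together or one after the other?

A: Along the path S5-C9 changes before N1-C2. S5-C9 reaches half of its change at 30% of the stretch of the path in which the bonds change, and N1-C2 reaches half of its change at 75% of that stretch. Along the path the bonds change in one stage.

B: How far have the two got at the transition state, counted as a pair?

A: The two forming and breaking bonds have made 57% of their change in bond order at the transition state, on average: by that measure (under 40% early, over 60% late) it is central; where it lies on the way, in per cent of the stretch, is another measure. At the transition state, S5-C9 is further along than N1-C2.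

B: How high is the barrier?

A: The climb comes out as a 14.8 kcal/mol barrier at B3LYP-D3(BJ)/def2-SVP in the gas phase, in electronic energy, above the minimum at the reactant end of the path. Beside it stands a 23.8 kcal/mol barrier at ωB97M-V/def2-TZVP//B3LYP-D3(BJ)/def2-SVP in the gas phase, in electronic energy, above the minimum at the reactant end of the path.

B: Where on the path does the transition state lie?

A: The transition state lies at 63% of the stretch of the path in which the bonds change. Look at N1-C2 and S5-C9 there: 63% into the stretch of the path in which the bonds change, the electronic energy at B3LYP-D3(BJ)/def2-SVP in the gas phase stands at 14.8 kcal/mol above the minimum at the reactant end of the path; N1-C2 is 2.17 Å long (bond order 0.28), S5-C9 is 2.96 Å long (0.14). The path goes on beyond the point at 63% of that stretch: the energy there is still 22.5 kcal/mol above the minimum at the product end of the path. The step carries a reaction energy of -7.7 kcal/mol at B3LYP-D3(BJ)/def2-SVP in the gas phase, in electronic energy, between the minima at the two ends of the path. This step's reaction energy is better taken from ωB97M-V/def2-TZVP, which on the same geometries gives -1.7 kcal/mol.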